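Let us start with what the forecaster could see and what stayed hidden. It had the two drawn reactants, the drawn product, the list of bonds that change, and the method to be used. It had no energy, no distance and no bond order from the calculation. On the board we have `[Cl:5][C:1][Cl:9].C[C:6]#[CH:4]>>C[C:6]1=[CH:4][C@@:1]1([Cl:5])[Cl:9]`. We settle the names at once: partner A is `[Cl:5][C:1][Cl:9]`, which bears C1, Cl5 and Cl9, and partner B is `[CH:4]#[C:6]C`, which bears C4 and C6. In the drawing, C1 carries its two chlorines and nothing else, C4 is the end of the triple bond that bears a hydrogen, and C6 is the end that bears the methyl group. In the product, `C[C:6]1=[CH:4][C:1]1([Cl:5])[Cl:9]`, C1 is joined to both C4 and C6, so a three-membered ring has closed.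

Now the reasoning that was made from the structures alone. The forecaster pictured C1 as the electrophile, with an empty orbital that would lean onto the pi system of the alkyne. It reasoned that the chlorines would stabilise this carbon, so that the addition should have a real barrier. It argued that alkynes should be poorer partners than alkenes, and that counting from a prereaction complex would add to the free-energy barrier. On the geometry, the forecaster expected the attack to lean toward the terminal carbon C4, since the positive character would then develop on C6, where the methyl group could support it. C1-C4 should therefore be the shorter of the two contacts and C1-C6 the longer one. The forecaster also thought that both partners would still look much like the free reactants at the saddle point.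

We turn to the optimised saddle point, one contact at a time. On the hydrogen-bearing side we find C1-C4 at 2.54 Å at the transition state. The forecast of 2.25 Å for C1-C4 came out 0.29 Å too short. On the methyl-bearing side the structure has C1-C6 at 2.11 Å. For that contact, the forecast of 2.60 Å for C1-C6 came out 0.49 Å too long. Placed side by side, C1-C6 at the transition state, 2.11 Å, is shorter than C1-C4, 2.54 Å.

Distances are one measure of the forming bonds, and bond orders are another, so we need a convention here: bond orders are Wiberg bond orders in the IAO basis and charges are IAO charges, at B3LYP-D3(BJ)/def2-SVP. By that measure, the bond order of C1-C4 at the transition state, 0.29, and that of C1-C6, 0.30, are about the same. How far along is that on the way to the ring? We read that on average the two forming bonds stand at 27% of their change in bond order at the transition state. The old triple bond appears as C4-C6 with a bond order of 2.54. As to where the saddle point lies along the path, the blind forecast that the transition state would be early holds: this is an early transition state.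

We can also ask which way the electrons go. The frontier orbitals say that the gap from the HOMO of partner A to the LUMO of partner B at B3LYP-D3(BJ)/def2-SVP, 8.4 eV, is larger than the gap from the HOMO of partner B to the LUMO of partner A at B3LYP-D3(BJ)/def2-SVP, 3.9 eV. In the charges, partner A has taken up 0.17 e of charge at the transition state.

Only the energies remain, and they too need their convention before we write one down: the level is ωB97M-V/def2-TZVP//B3LYP-D3(BJ)/def2-SVP in the gas phase and the energies are given in free energy (harmonic, 1 M), unless something else is named; a barrier is counted from the complex of the two partners. The ring closure ends with a -57.8 kcal/mol reaction energy in free energy (harmonic, 1 M) between the minima at the two ends of the path at ωB97M-V/def2-TZVP//B3LYP-D3(BJ)/def2-SVP in the gas phase. The climb to the saddle point comes out as an 8.7 kcal/mol barrier in free energy (harmonic, 1 M) above the complex of the two partners at ωB97M-V/def2-TZVP//B3LYP-D3(BJ)/def2-SVP in the gas phase. Against this number, the blind forecast of 11.0 kcal/mol for the barrier in free energy (harmonic, 1 M) above the complex of the two partners at ωB97M-V/def2-TZVP//B3LYP-D3(BJ)/def2-SVP in the gas phase came out 2.3 kcal/mol too high.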